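Groups on and next to the reacting atoms, straight off the drawing: `CCOC(=O)/[C:6]([CH:1]=[CH2:2])=[CH:4]/[C:5](C)=[C:7]=O>>CCOC(=O)[C:6]1=[CH:1][CH2:2][C:7](=O)[C:5](C)=[CH:4]1`. The step drawn here, read from left to right, is a six-electron ring closure of a dienylketene to a cyclohexa-2,4-dienone. The reactant is an open chain with a ketene at one end and a vinyl group at the other. C7 is the ketene carbon, double-bonded to oxygen and to C5, and C5 carries a methyl group. C5 is joined by a single bond to C4, a carbon with one hydrogen. C4 is double-bonded to C6, which bears the ethyl ester group and the vinyl group, made up of C1 with one hydrogen and the terminal methylene C2. The product is a ketone with a ring of six carbons, in which C7 is the carbonyl carbon and C2 is a ring methylene between C1 and C7. C7-C2 forms and closes that ring. C7-C5 drops to a single bond, C4-C6 drops to a single bond and C1-C2 drops to a single bond. C5-C4 rises to a double bond and C6-C1 rises to a double bond. As its zero a barrier has the minimum at the reactant end of the path; nothing was optimised in a solvent model: the gas-phase geometries are kept, and the energy in such a model is computed on them as they are; barriers are told in electronic energy, at B3LYP-D3(BJ)/def2-SVP. In the gas phase this step's barrier is 5.2 kcal/mol; in a conductor-like polarizable continuum model of toluene it is 5.3 kcal/mol; that makes a shift of +0.1 kcal/mol. Looking at all 67 counted steps of this class, the median shift of the barrier is -0.2 kcal/mol; eight of ten lie between -0.3 kcal/mol and -0.1 kcal/mol; this step belongs to those counted and lies above that span. Turning to a further step of this class, the barrier in the gas phase less 0.2 kcal/mol serves as the estimate of the one in the conductor-like model of toluene, in most cases within 0.1 kcal/mol, the farthest that the span runs from its median; what the margin covers is the shift's spread among the counted steps, not a model's error. On the present step 5.2 kcal/mol less 0.2 kcal/mol comes out at 5.0 kcal/mol; computed in the conductor-like model of toluene, the barrier is 5.3 kcal/mol, so that 0.3 kcal/mol lies between the two, outside the margin; with nothing taken off the gap would be 0.1 kcal/mol: on this step the rule does worse than leaving the barrier as it is.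

How often such an estimate holds was counted on some computed cases of the class; for further cases it may hold less often.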